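Begin with the groups at the reacting atoms in this reaction: `COC(=O)[C:6](C)=[N+:3]=[N-:2].C[C:5](C)=[S:7]>>COC(=O)[C@@:6]1(C)[N:3]=[N:2][C:5](C)(C)[S:7]1`. As drawn, from left to right, this step is a 1,3-dipolar cycloaddition of a diazo compound to a thiocarbonyl group. What sits on C6 in the diazo compound `COC(=O)[C:6](C)=[N+:3]=[N-:2]`? You find a methyl group and a methyl ester group, and the carbonyl carbon of that ester is bonded directly to C6. C6 also carries a double bond to N3, and N3 carries a double bond to the terminal N2. As drawn, N3 bears a formal positive charge and N2 a formal negative charge. Now turn to the partner, `C[C:5](C)=[S:7]`. What do you see at C5? Two methyl groups and a double bond to S7. You will notice that neither C6 nor C5 bears a hydrogen, and that N2 and S7 each have one neighbour.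

Which bonds change? Read across the arrow. C6-S7 forms, joining the carbon of the diazo compound to the sulfur, and N2-C5 forms, joining the terminal nitrogen to the thiocarbonyl carbon. Two drawn double bonds change as well: C6-N3 drops to a single bond, and S7-C5 drops to a single bond. What about N3 and N2? As drawn, a double bond joins them on both sides of the arrow. Every atom of both molecules ends up in `COC(=O)[C@@:6]1(C)[N:3]=[N:2][C:5](C)(C)[S:7]1`. What is new there is a ring of five atoms, C6, N3, N2, C5 and S7, with no formal charge on any atom. C6 keeps its methyl and ester groups and is a stereocentre, drawn with one configuration, and C5 keeps its two methyl groups.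

The geometries come from B3LYP-D3(BJ)/def2-SVP; the barriers, electronic energies in the gas phase, count from the separated molecules. This step's barrier reads 8.6 kcal/mol at M06-2X/def2-TZVP and 7.2 kcal/mol at ωB97M-V/def2-TZVP, a move by -1.4 kcal/mol. Of its class 34 steps are computed alike: for them that move has a median of -1.2 kcal/mol, and eight of ten lie between -1.7 kcal/mol and -0.5 kcal/mol: this step lies inside that span. A next step of this class computed alike: its barrier at M06-2X/def2-TZVP plus the class's median, give or take 0.7 kcal/mol, is what to expect at ωB97M-V/def2-TZVP: it held in eight of ten or more of these steps. For this step too the sum came within the allowance: 7.4 kcal/mol, 0.2 kcal/mol from its barrier at ωB97M-V/def2-TZVP; without the median added the miss is 1.4 kcal/mol; this step is one of the 34 steps counted.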